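On seeing the two structures, the forecaster thought of a cycloaddition in which both new carbon-carbon bonds would form in one event, though unevenly. The drawn molecules are `[CH2-:8][N+:5]#[C:1]CC` and `[CH:4]#[C:3]C(C)=O`, and the product `CC[C:1]1=[N:5][CH2:8][C:3](C(C)=O)=[CH:4]1` contains a five-membered ring. As drawn, C1 is the carbon triply bonded to the positively charged N5, and C8 is the methylene carbon carrying the negative formal charge. On the other molecule C4 is the terminal alkyne carbon with its hydrogen, and C3 is the alkyne carbon that bears the acetyl group. To close the ring, C1-C4 forms and C8-C3 forms.

The forecaster reasoned that the ylide would be a bent, carbene-like species with a high filled orbital sitting mainly on C1. It reasoned that the acetyl group would leave the alkyne short of electrons, with the empty orbital expected to be biggest at C4. The forecaster concluded that the main interaction would join C1 to C4, and that C8-C3 should stay the longer contact at the saddle point. For the energy, the forecaster argued that a high-energy, nucleophilic ylide and an activated alkyne should give a small orbital gap and so a low barrier. It expected a strong release of energy as well, since two pi bonds would be traded for sigma bonds. The forecaster inferred that such a reaction should pass its transition state early, and that neither molecule would need to reorganise much to get there.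

Now to the calculation, starting with names: partner A is `[CH2-:8][N+:5]#[C:1]CC`, which bears C1, N5 and C8, and partner B is `[CH:4]#[C:3]C(C)=O`, which bears C3 and C4. The geometry of the saddle point comes before any energy. For the contact between the nitrile carbon and the terminal alkyne carbon, the optimised structure has a C1-C4 distance of 2.36 Å at the transition state. The forecast of 2.25 Å for C1-C4 was 0.11 Å too short, which counts as a hit. The other contact, from the methylene carbon to the acetyl-bearing carbon, is found with a C8-C3 distance of 2.82 Å. On this second distance, the forecast of 2.75 Å for C8-C3 was 0.07 Å too short, which counts as a hit. For scale, the finished ring has a C1-C4 distance of 1.47 Å at the product end of the path and a C8-C3 distance of 1.51 Å.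

How much bonding is there at these distances? A word on terms: by bond order is meant the Wiberg bond order in the IAO basis, by charge the IAO charge, at B3LYP-D3(BJ)/def2-SVP. In the calculation, C1-C4 has covered 19% of the way to its product bond order at the transition state, and C8-C3 has covered 9% of the way to its product bond order. Put as one figure, on average the two forming bonds stand at 14% of their change in bond order. Electrons have also moved between the two molecules, as partner A has given up 0.20 e of charge at the transition state. The frontier orbitals of the separate molecules were looked at too, and the gap from the HOMO of partner A to the LUMO of partner B at B3LYP-D3(BJ)/def2-SVP, 3.5 eV, is smaller than the gap from the HOMO of partner B to the LUMO of partner A at B3LYP-D3(BJ)/def2-SVP, 7.3 eV. Where the transition state lies along the path: the blind forecast that the transition state would be early holds: this is an early transition state.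

That leaves the energies, and their convention has to be stated once: barriers are counted from the separated molecules; unless something else is named they are given in electronic energy, in the gas phase, at ωB97M-V/def2-TZVP//B3LYP-D3(BJ)/def2-SVP. Bending the two molecules into their saddle-point shapes has a price, and the electronic distortion energy of partner A at B3LYP-D3(BJ)/def2-SVP in the gas phase, 4.9 kcal/mol, is larger than that of partner B, 3.8 kcal/mol. Against that cost stands an electronic interaction energy of -11.6 kcal/mol between the two distorted partners at the transition state at B3LYP-D3(BJ)/def2-SVP in the gas phase. At the geometry level itself this comes out as a barrier of -2.8 kcal/mol in electronic energy above the separated molecules at B3LYP-D3(BJ)/def2-SVP in the gas phase. The ring closure as a whole is computed with a reaction energy of -101.1 kcal/mol in electronic energy between the separate, relaxed molecules of the two sides at ωB97M-V/def2-TZVP//B3LYP-D3(BJ)/def2-SVP in the gas phase. The figure a chemist planning this cycloaddition will look at is the climb itself, and the calculation arrives at a barrier of 0.9 kcal/mol in electronic energy above the separated molecules at ωB97M-V/def2-TZVP//B3LYP-D3(BJ)/def2-SVP in the gas phase. As to the height of that climb, the blind forecast of 7.0 kcal/mol for the barrier in electronic energy above the separated molecules at ωB97M-V/def2-TZVP//B3LYP-D3(BJ)/def2-SVP in the gas phase was 6.1 kcal/mol too high.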